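`c1ccc(/[CH:2]=[CH:8]/[CH2:7][N:1]=[N+:6]=[N-:4])cc1`

Of the bonds N4-C2 and N1-C7, which is made and which is broken in `c1ccc(/[CH:2]=[CH:8]/[CH2:7][N:1]=[N+:6]=[N-:4])cc1>>c1ccc([C@H:2]([N:4]=[N+:6]=[N-:1])[CH:8]=[CH2:7])cc1`?

As drawn, from left to right, this step is a [3,3]-sigmatropic shift of an allylic azide (Winstein rearrangement).

N4-C2 forms and N1-C7 breaks. The chain N4, N6, N1, C7, C8, C2 has the terminal azide nitrogen N4 at one end and the styryl carbon C2 at the other.

What sits at these atoms in the reactant? The azide group is bonded through N1 to the methylene carbon C7. C7 is joined by a single bond to C8, and C8 by a double bond to C2. C8 bears one hydrogen, and C2 bears one hydrogen and the phenyl ring.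

What is new in the product? C7-C8 rises to a double bond and C8-C2 drops to a single bond. C7 is now the methylene end of a vinyl group. C2 is a stereocentre bearing hydrogen, the phenyl ring, that vinyl group and the azide group through N4, and N1 is the terminal nitrogen of the azide group.

In this class one molecule passes through the saddle point; its barriers here are measured from the reactant at its lowest located minimum, at B3LYP-D3(BJ)/def2-SVP, gas phase, on that level's own geometries and harmonic frequencies. The zero-point energy is the vibrational energy left at absolute zero; the saddle point's share less the starting point's is added to the electronic barrier. -1.4 kcal/mol: that is the correction of this step, whose barrier is 25.2 kcal/mol in electronic energy and 23.8 kcal/mol with zero-point energy. 71 of this class's steps give a median correction of -1.4 kcal/mol; their middle four fifths span -1.6 kcal/mol to -1.1 kcal/mol; the step told here lies inside that range. With 1.4 kcal/mol taken off, the electronic barrier met the barrier with zero-point energy within 0.3 kcal/mol in at least four of five counted steps; the same serves for a further step of the class. For this step the median correction gives 23.8 kcal/mol, the computed barrier 23.8 kcal/mol: a gap of 0.0 kcal/mol, inside the margin.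

How often such an estimate holds was counted on some computed cases of the class; for further cases it may hold less often.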